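`F[C:2]F.COC(=O)O[CH:4]=[C:3](C)C`

C4 carries a hydrogen and the oxygen of a methyl carbonate group, and it is double-bonded to C3. C3 carries two methyl groups. C2 is a carbon with two fluorines on it and nothing else. The reaction as drawn is `F[C:2]F.COC(=O)O[CH:4]=[C:3](C)C>>COC(=O)O[C@H:4]1[C:2](F)(F)[C:3]1(C)C`. The step drawn here, read from left to right, is an addition of a singlet carbene to an alkene (cyclopropanation). The bonds C2-C4 and C2-C3 form, so a three-membered ring closes, and C4-C3 drops to a single bond. The product `COC(=O)O[C@@H:4]1[C:3](C)(C)[C:2]1(F)F` holds that ring, with the two fluorines on C2, the two methyl groups on C3 and the carbonate oxygen on C4.

From these groups the forecaster reasoned that the carbene would be electrophilic and would attack through its empty orbital. It reasoned that such an attack would build its new bond at C3, the carbon one removed from the oxygen. The partial positive charge would then sit on C4 next to the oxygen lone pair, so C2-C3 should change before C2-C4. The forecaster expected a stabilised carbene to need a barrier and the oxygen-bearing double bond to suit it, and it guessed a figure for that barrier above the complex. It expected the bonds to be still long at the transition state because the carbene would come in from far out, so the transition state should be early. The forecaster reasoned that no shoulder or hidden intermediate would appear, so the path should run in one stage.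

What follows is electronic energy at B3LYP-D3(BJ)/def2-SVP in the gas phase wherever nothing else is named, with each barrier counted from the complex of the two partners. The bond orders are of Wiberg's kind, in the IAO basis.

Where on the path does the transition state lie? The transition state comes at 38% of the stretch of the path in which the bonds change. At the transition state, C2-C4 is further along than C2-C3. The blind forecast that the transition state would be early holds: the two forming bonds have made 39% of their change in bond order at the transition state, on average: by that measure (under 40% early, over 60% late) it is early; where it lies on the way, in per cent of the stretch, is another measure.

How high is the barrier? The calculation returns a 10.3 kcal/mol barrier in electronic energy above the complex of the two partners at ωB97M-V/def2-TZVP//B3LYP-D3(BJ)/def2-SVP in the gas phase. Beside it stands a 5.3 kcal/mol barrier in electronic energy above the complex of the two partners at B3LYP-D3(BJ)/def2-SVP in the gas phase. The blind forecast of 7.0 kcal/mol for the barrier in electronic energy above the complex of the two partners at B3LYP-D3(BJ)/def2-SVP in the gas phase was 1.7 kcal/mol too high, which counts as a hit.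

The bonds to watch on the path are C2-C4 and C2-C3. At 50% of the stretch of the path in which the bonds change the electronic energy at B3LYP-D3(BJ)/def2-SVP in the gas phase is 3.6 kcal/mol above the complex of the two partners, with C2-C4 at 1.73 Å (bond order 0.70), C2-C3 at 2.41 Å (0.46). Then C2-C3 is the bond to look at: at 99% of that stretch the energy is -21.6 kcal/mol, with C2-C4 at 1.47 Å (bond order 0.96), C2-C3 at 1.75 Å (0.80). The point at 99% of that stretch is not the path's end: its energy stands 22.6 kcal/mol above the minimum at the product end of the path. The step has a reaction energy in electronic energy between the minima at the two ends of the path at B3LYP-D3(BJ)/def2-SVP in the gas phase that comes to -44.2 kcal/mol.

In how many stages do the bonds change? The blind forecast that the path would run in one stage holds: along the path the bonds change in one stage.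

Where does each forming bond pass the midpoint of its change? C2-C4 reaches half of its change at 40% of the stretch of the path in which the bonds change, and C2-C3 reaches half of its change at 53% of that stretch. As to the sequence, the blind forecast that C2-C3 would change before C2-C4 along the path has the numbers leaning against it: they put C2-C4 ahead, though not by enough on every measure for a firm call.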